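The dimethylcarbamoyl member: `CC(C)/[CH:3]=[S+:9]/[O-:7].CN(C)C(=O)[CH:2]=[CH2:4]>>CC(C)[C@@H:3]1[S:9][O:7][CH2:4][C@H:2]1C(=O)N(C)C`

The methylcarbamoyl member: `CC(C)/[CH:3]=[S+:9]/[O-:7].CNC(=O)[CH:2]=[CH2:4]>>CNC(=O)[C@@H:2]1[C@@H:3](C(C)C)[S:9][O:7][CH2:4]1`

Each of the two reactions drawn here, read from left to right, is a 1,3-dipolar cycloaddition of a sulfine (a thiocarbonyl oxide) to an alkene.

Both members share the same sulfine, `CC(C)/[CH:3]=[S+:9]/[O-:7]`: C3 carries one hydrogen and an isopropyl group and is double-bonded to S9, S9 has the formal positive charge, and O7 on S9 has the formal negative charge. Both alkenes are also built alike at the reacting end: C4 is a terminal methylene, double-bonded to C2, and C2 holds one hydrogen and a carbamoyl group. Two bonds form in each member: C3-C2 and O7-C4. No bond is drawn as breaking outright. C3-S9 drops to a single bond, and C2-C4 drops to a single bond. The one change between the members lies inside the carbamoyl group on C2, an atom that gains a bond. The carbonyl carbon of that group stands directly on C2, and the nitrogen is bonded to that carbon. In the dimethylcarbamoyl member the nitrogen bears two methyl groups; in the methylcarbamoyl member it bears one methyl group and one hydrogen. Each product is a saturated five-membered ring with no formal charges, running C3, S9, O7, C4, C2, with the isopropyl group on C3 and the carbamoyl group on C2.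

The numbers compared are barriers at B3LYP-D3(BJ)/def2-SVP in the gas phase; one set of geometries, from B3LYP-D3(BJ)/def2-SVP, serves both kinds of energy, and the harmonic frequencies come from there too; gaps of 1.0 kcal/mol or less are left uncalled; the zero of both barriers is the separated molecules; the free energies are for 298.15 K, each molecule taken as an ideal gas at 1 atm; two freely moving molecules have become one body at the saddle point, which trades translation and rotation for vibration, and the free energy counts this trade where the electronic energy does not.

The dimethylcarbamoyl member's barrier stands at 5.6 kcal/mol and the methylcarbamoyl member's at 5.4 kcal/mol in electronic energy; the gap, 0.2 kcal/mol, is too close to call.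

In free energy, the dimethylcarbamoyl member has a barrier of 22.1 kcal/mol and the methylcarbamoyl member one of 20.2 kcal/mol; the gap is 1.9 kcal/mol, and the lower barrier is the methylcarbamoyl member's.

From electronic energy to free energy the dimethylcarbamoyl member's barrier moves by +16.5 kcal/mol and the methylcarbamoyl member's by +14.8 kcal/mol; with its sign, as the methylcarbamoyl member's barrier less the dimethylcarbamoyl member's, the gap reads -0.2 kcal/mol and then -1.9 kcal/mol: a move of 1.7 kcal/mol.

Taking the counted pairs of the class together, 436 pairs of 356 reactions, by size, the median move is 14.8 kcal/mol for a barrier and 0.4 kcal/mol for a gap, and eight gaps of ten move by 0.8 kcal/mol or less; among the 297 pairs with a called gap in electronic energy the order is the same in free energy for 245, the other way round for none and too close to call for 52; the count holds this pair too.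

Turning to a further pair of the class, the gap in electronic energy stands for the gap in free energy, give or take 0.8 kcal/mol in eight cases of ten; the barriers themselves move at least twice as far: 14.8 kcal/mol in the median against 0.4 kcal/mol; none of these numbers says how accurate the harmonic treatment is.

This pair's own move of the gap, 1.7 kcal/mol, lies beyond the 0.8 kcal/mol of eight in ten; in electronic energy the two are too close to call; in free energy the methylcarbamoyl member has the lower barrier.

How often such an estimate holds was counted on some computed cases of the class; for further cases it may hold less often.

The members are compared by their exo transition states, and the endo ones are left out. Oxidised sulfur needs a larger basis than def2-SVP. With the geometries unchanged, a better level, ωB97M-V/def2-TZVP, gives electronic barriers of 17.8 kcal/mol for the dimethylcarbamoyl member and 17.3 kcal/mol for the methylcarbamoyl member.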